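`C[C:4]#[N+:3][CH2-:8].CO/[CH:9]=[CH:6]/C=O`

Student: How high is the barrier when these two molecules close a ring, and what does the transition state look like?

Tutor: Let me begin where a forecaster began who saw only the drawn structures. The forecaster pictured a ring closure in a single event with two unequal new bonds. The forecaster reasoned that one molecule belongs to a very reactive family of dipoles, and it reasoned that its occupied frontier orbital should lie close to the vacant orbital of the alkene partner. The electronic part of the barrier was therefore expected to be small. The forecaster thought that bringing two molecules together would cost freedom of motion, and it reasoned that this cost should be added on top in free energy. The methoxy group was expected to temper the alkene's appetite for electrons, which should push the barrier up somewhat. On the bonds, the forecaster argued that C4 should carry the larger frontier coefficient of the dipole. It reasoned that C9 would be the alkene carbon most strongly polarised by the aldehyde group, so that C4-C9 should be the tighter contact. The forecaster expected C8-C6 to stay the longer of the two. With a low intrinsic barrier, a strong release of energy on ring closure and two long contacts, the forecaster concluded that the transition state should come early.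

Now to the molecules themselves and what the calculation says of them. To fix the names, partner A is `[CH2-:8][N+:3]#[C:4]C`, which bears N3, C4 and C8, and partner B is `CO/[CH:9]=[CH:6]/C=O`, which bears C6 and C9. As drawn, C4-C9 forms and C8-C6 forms, and the product `CO[C@@H]1C(C)=NC[C@H]1C=O` holds a five-membered ring.

Start with the geometry of the saddle point, in which the aldehyde group is s-cis to the reacting double bond. The optimised structure has C4-C9 at 2.15 Å at the transition state. On that contact, the forecast of 2.20 Å for C4-C9 is 0.05 Å longer than the calculated value and counts as a hit. The other contact appears as C8-C6 at 2.85 Å. The forecast of 2.60 Å for C8-C6 is 0.25 Å shorter than the calculated value.

Lengths are one view of the saddle point, and bond orders are another. A word on definitions is needed here: bond orders are Wiberg bond orders in the IAO basis and charges are IAO charges, at B3LYP-D3(BJ)/def2-SVP. By that yardstick C4-C9 stands at 35% of its change in bond order at the transition state, while C8-C6 stands at 14% of its change in bond order. Averaging is done for us as well: on average the two forming bonds stand at 24% of their change in bond order. As to where the saddle point lies on the path, the blind forecast that the transition state would be early holds: this is an early transition state.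

That leaves your question about the height. The convention comes before the value: the level is ωB97M-V/def2-TZVP//B3LYP-D3(BJ)/def2-SVP in the gas phase and the energies are given in free energy (harmonic, 1 M), unless something else is named; a barrier is counted from the separated molecules. For the climb the calculation finds a barrier in free energy (harmonic, 1 M) above the separated molecules at ωB97M-V/def2-TZVP//B3LYP-D3(BJ)/def2-SVP in the gas phase that comes to 13.7 kcal/mol. Set against this value, the blind forecast of 17.0 kcal/mol for the barrier in free energy (harmonic, 1 M) above the separated molecules at ωB97M-V/def2-TZVP//B3LYP-D3(BJ)/def2-SVP in the gas phase lies 3.3 kcal/mol over the calculated value.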